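The forecaster thought of silicon on seeing the structures. I look at them in the same spirit and take the drawing as it stands: `C/[N:5]=[C:1](C(F)(F)F)/[CH:6]=[CH:8]\[O:9][Si:2](C)(C)C>>C[N:5](/[C:1](C(F)(F)F)=[CH:6]\[CH:8]=[O:9])[Si:2](C)(C)C`.

I read the left side atom by atom. O9 holds Si2, and Si2 carries three methyl groups. O9 is bonded to C8. C8 is drawn double to C6, and C6 is bonded to C1. C1 carries the trifluoromethyl group and is drawn double to N5. N5 carries one methyl group. Now I read the right side. Si2 is bonded to N5, and C8 carries a carbonyl oxygen, O9. So N5-Si2 forms and O9-Si2 breaks. The chain between them changes too. C1-C6 rises to a double bond. C8-O9 rises to a double bond. N5-C1 drops to a single bond. C6-C8 drops to a single bond.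

As drawn, from left to right, this step is a 1,5-shift of a silyl group from oxygen to nitrogen.

I hold back every number for now and follow the reasoning from the structures alone. The forecaster pictured silicon bridging O9 and N5 in a five-coordinate arrangement. The forecaster pictured the double bonds shifting along the chain. It expected a compact transition state with a comfortable geometry. That should keep the barrier moderate. The forecaster expected the trifluoromethyl group on C1 to pull electron density away from N5. That should make N5 a weaker nucleophile and should raise the barrier somewhat. The forecaster reasoned that a strong silicon-oxygen bond would be traded for a weaker silicon-nitrogen bond. It reasoned that the new carbonyl would compensate in part. The forecaster inferred a figure for the barrier from these effects. It expected O9-Si2 to be stretched well beyond a normal length. It expected N5-Si2 to be still long at the saddle point. The forecaster concluded that making and breaking should be roughly symmetric, and that the transition state should be central.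

Now I turn to the calculation. I take the height of the climb next, and I fix the terms for it. The level is ωB97M-V/def2-TZVP//B3LYP-D3(BJ)/def2-SVP in the gas phase and the energies are given in electronic energy, unless something else is named; a barrier is counted from the reactant at its lowest located minimum.

The computed climb comes to a barrier of 11.2 kcal/mol in electronic energy above the reactant at its lowest located minimum at ωB97M-V/def2-TZVP//B3LYP-D3(BJ)/def2-SVP in the gas phase. The blind forecast of 25.0 kcal/mol for the barrier in electronic energy above the reactant at its lowest located minimum at ωB97M-V/def2-TZVP//B3LYP-D3(BJ)/def2-SVP in the gas phase was 13.8 kcal/mol too high.

That settles the height, and I move on to the two ends of the step. For the whole step I note a 2.4 kcal/mol reaction energy in electronic energy between the separate, relaxed molecules of the two sides at ωB97M-V/def2-TZVP//B3LYP-D3(BJ)/def2-SVP in the gas phase.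

Next I go to the saddle point itself. The optimised structure has a single imaginary frequency of 93i cm-1. I take the bond being made and look at its distance there. I find N5-Si2 measuring 2.05 Å at the transition state. The forecast of 2.15 Å for N5-Si2 was 0.10 Å too long, which counts as a hit. The path closes with N5-Si2 measuring 1.82 Å at the product end of the path.

Now I take the bond being lost. It sets out from O9-Si2 measuring 1.72 Å at the reactant end of the path. The saddle point has O9-Si2 measuring 1.91 Å at the transition state. The forecast of 2.00 Å for O9-Si2 was 0.09 Å too long, which counts as a hit.

What does the motion across the saddle point look like? Of the stretching of the two forming and breaking bonds in the imaginary mode, N5-Si2 makes up 57%. Then comes the other share: of the stretching of the two forming and breaking bonds in the imaginary mode, O9-Si2 makes up 43%.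

I need one more convention before I go on. By bond order is meant the Wiberg bond order in the IAO basis, by charge the IAO charge, at B3LYP-D3(BJ)/def2-SVP.

The two bonds to silicon show a bond order of 0.48 for N5-Si2 at the transition state and a bond order of 0.45 for O9-Si2. Along the chain I find a bond order of 1.29 for C1-C6 and a bond order of 1.39 for C8-O9. The remaining two chain bonds show a bond order of 1.55 for N5-C1 and a bond order of 1.43 for C6-C8.

Charges are next, each atom at both points. For O9 they come as -0.53 e on O9 at the reactant end of the path and -0.46 e on O9 at the transition state. For Si2 they come as 1.29 e on Si2 at the reactant end of the path and 1.20 e on Si2 at the transition state.

How far has each bond come? I start with the bond being made: N5-Si2 has made 62% of its change in bond order. Then I go to the other bond: O9-Si2 has made 37% of its change in bond order. I put the two side by side. At the transition state, O9-Si2 is less advanced than N5-Si2. One figure remains for the pair: on average the two forming and breaking bonds stand at 50% of their change in bond order at the transition state. As to the look of the transition state, the blind forecast that the transition state would be central holds: the transition state is central.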